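`FC(F)(F)[C:8]#[N+:7][O-:3].CO/[CH:2]=[CH:4]/[N+](=O)[O-]>>CO[C@@H:2]1[O:3][N:7]=[C:8](C(F)(F)F)[C@H:4]1[N+](=O)[O-]`

`FC(F)(F)[C:8]#[N+:7][O-:3].CC/[CH:2]=[CH:4]/[N+](=O)[O-]>>CC[C@H:2]1[O:3][N:7]=[C:8](C(F)(F)F)[C@@H:4]1[N+](=O)[O-]`

As drawn, from left to right, either reaction is a 1,3-dipolar cycloaddition of a nitrile oxide to an alkene.

The two structures differ at one place: C2 of the alkene carries a methoxy group in the methoxy member and an ethyl group in the ethyl member. Everything else in the drawings is common to both. The nitrile oxide is a linear chain of O3, N7 and C8, with a formal negative charge on O3, a formal positive charge on N7 and a trifluoromethyl group on C8. In the alkene, a double bond joins C2 to C4, and C4 bears a nitro group, drawn trans to the varied group. Two bonds form in each reaction, C8-C4 and O3-C2, and no bond breaks. C4-C2 drops to a single bond, and C8-N7 drops to a double bond. The varied group therefore stands directly on a reacting atom: C2 gains the new bond to O3, and the oxygen of the methoxy group or the methylene carbon of the ethyl group is attached to C2. Each product is a five-membered isoxazoline ring of O3, N7, C8, C4 and C2. In that ring, C2 holds the varied group, C4 holds the nitro group, and C8 holds the trifluoromethyl group.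

Both kinds of energy rest on the geometries computed at B3LYP-D3(BJ)/def2-SVP, and the harmonic frequencies are computed there too; all barriers here come from one level, B3LYP-D3(BJ)/def2-SVP, in the gas phase; at 1.0 kcal/mol or less a gap counts as too close to call; both members' barriers are counted from the separated molecules; the free energies are for 298.15 K, each molecule taken as an ideal gas at 1 atm; from two separated molecules a barrier in free energy also counts the free motion that is lost when the two move as one at the saddle point, which the electronic energy leaves out.

In electronic energy the calculation gives 6.7 kcal/mol for the methoxy member and 7.4 kcal/mol for the ethyl member: the two lie 0.7 kcal/mol apart, too close to call.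

The barriers in free energy are 20.1 kcal/mol for the methoxy member and 21.5 kcal/mol for the ethyl member; the methoxy member's is the lower by 1.4 kcal/mol.

Between electronic energy and free energy the two barriers move by +13.4 kcal/mol (the methoxy member) and +14.1 kcal/mol (the ethyl member); the gap between the two, counted as the ethyl member's barrier less the methoxy member's, changes from +0.7 kcal/mol to +1.4 kcal/mol, by 0.7 kcal/mol.

Across 781 counted pairs of 884 reactions in this class, a single barrier moves by a median of 13.0 kcal/mol, the gap of a pair by a median of 0.4 kcal/mol, signs left aside; eight of ten gaps keep within 0.8 kcal/mol; where the gap is called in electronic energy, in 445 pairs, the order holds in free energy in 367, turns in none and is too close to call in 78; this pair is among those counted.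

If a further pair of this class is in question, the gap in free energy is estimated as the gap in electronic energy, plus or minus 0.8 kcal/mol in eight cases of ten; a barrier by itself moves by 13.0 kcal/mol in the median, at least twice as far as a gap (0.4 kcal/mol); these numbers are on the change of the kind of energy alone, not on how true the harmonic treatment is.

The gap of this pair moves by 0.7 kcal/mol, which lies within the 0.8 kcal/mol of eight in ten; the order of the two is too close to call in electronic energy and called in free energy, with the methoxy member the lower.

How often such an estimate holds was counted on some computed cases of the class; for further cases it may hold less often.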